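How high is the barrier of the step `CS[C:3](=[S:8])[O:7][C@H:4](C(C)=O)[CH2:9]C(C)C>>CS[C:3]([SH:8])=[O:7].CC(=O)/[CH:4]=[CH:9]\C(C)C` at each level of theory applied to its optimised structures?

H9-S8 forms; H9-C9 and C4-O7 break. C9-C4 rises to a double bond, O7-C3 rises to a double bond, and C3-S8 drops to a single bond. As drawn, from left to right, this step is a Chugaev elimination. At the saddle point the ketone carbonyl group is s-cis to the forming C9-C4 double bond, and there the reacting atoms H9, S8, C3, O7, C4 and C9 form a ring of six atoms. That saddle point and the minima on both sides were optimised at B3LYP-D3(BJ)/def2-SVP in the gas phase; every other level here is a single point on those geometries.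

What barrier does the geometry's own level give, what reaction energy stands beside it, and what shift does each other level bring? What follows is electronic energy at B3LYP-D3(BJ)/def2-SVP in the gas phase wherever nothing else is named, with each barrier counted from the reactant at its lowest located minimum. For this step the calculation gives a barrier in electronic energy above the reactant at its lowest located minimum at B3LYP-D3(BJ)/def2-SVP in the gas phase that comes to 36.4 kcal/mol. Beside that barrier comes a 13.3 kcal/mol reaction energy in electronic energy between the separate, relaxed molecules of the two sides at B3LYP-D3(BJ)/def2-SVP in the gas phase.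

Now the single points, one after another. The step now shows a barrier in electronic energy above the reactant at its lowest located minimum at B3LYP/6-31G(d)//B3LYP-D3(BJ)/def2-SVP in the gas phase that comes to 38.4 kcal/mol. Its two sides are separated by a 7.0 kcal/mol reaction energy in electronic energy between the separate, relaxed molecules of the two sides at B3LYP/6-31G(d)//B3LYP-D3(BJ)/def2-SVP in the gas phase. On this saddle point, going from B3LYP-D3(BJ)/def2-SVP to B3LYP/6-31G(d)//B3LYP-D3(BJ)/def2-SVP, in electronic energy in the gas phase, raises the barrier, counted from the reactant at its lowest located minimum, by 2.0 kcal/mol.

Next stand two single points, one basis set after the other. The step then has a barrier in electronic energy above the reactant at its lowest located minimum at M06-2X/6-31G(d)//B3LYP-D3(BJ)/def2-SVP in the gas phase that comes to 45.9 kcal/mol, and its two sides show an 18.8 kcal/mol reaction energy in electronic energy between the separate, relaxed molecules of the two sides at M06-2X/6-31G(d)//B3LYP-D3(BJ)/def2-SVP in the gas phase. For the step at hand, going from B3LYP-D3(BJ)/def2-SVP to M06-2X/6-31G(d)//B3LYP-D3(BJ)/def2-SVP, in electronic energy in the gas phase, raises the barrier, counted from the reactant at its lowest located minimum, by 9.5 kcal/mol. With the second basis set, the calculation arrives at a barrier in electronic energy above the reactant at its lowest located minimum at M06-2X/6-311+G(d,p)//B3LYP-D3(BJ)/def2-SVP in the gas phase that comes to 44.2 kcal/mol. The two sides are then separated by a 13.6 kcal/mol reaction energy in electronic energy between the separate, relaxed molecules of the two sides at M06-2X/6-311+G(d,p)//B3LYP-D3(BJ)/def2-SVP in the gas phase. On the same saddle point, going from B3LYP-D3(BJ)/def2-SVP to M06-2X/6-311+G(d,p)//B3LYP-D3(BJ)/def2-SVP, in electronic energy in the gas phase, raises the barrier, counted from the reactant at its lowest located minimum, by 7.8 kcal/mol.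

A remaining pair of single points closes the series. The step here carries a barrier in electronic energy above the reactant at its lowest located minimum at ωB97X-D/def2-SVP//B3LYP-D3(BJ)/def2-SVP in the gas phase that comes to 44.0 kcal/mol. Its two sides show a 15.1 kcal/mol reaction energy in electronic energy between the separate, relaxed molecules of the two sides at ωB97X-D/def2-SVP//B3LYP-D3(BJ)/def2-SVP in the gas phase. For this saddle point, going from B3LYP-D3(BJ)/def2-SVP to ωB97X-D/def2-SVP//B3LYP-D3(BJ)/def2-SVP, in electronic energy in the gas phase, raises the barrier, counted from the reactant at its lowest located minimum, by 7.6 kcal/mol. The remaining level yields a barrier in electronic energy above the reactant at its lowest located minimum at ωB97M-V/def2-TZVP//B3LYP-D3(BJ)/def2-SVP in the gas phase that comes to 44.3 kcal/mol. Its two sides are separated by an 11.8 kcal/mol reaction energy in electronic energy between the separate, relaxed molecules of the two sides at ωB97M-V/def2-TZVP//B3LYP-D3(BJ)/def2-SVP in the gas phase. Finally, for the step at hand, going from B3LYP-D3(BJ)/def2-SVP to ωB97M-V/def2-TZVP//B3LYP-D3(BJ)/def2-SVP, in electronic energy in the gas phase, raises the barrier, counted from the reactant at its lowest located minimum, by 7.8 kcal/mol.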